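`FC(F)(F)C(F)(F)[CH:6]=[CH2:8].C1CC1[C:9](=[O:2])[O:4][OH:1]>>FC(F)(F)C(F)(F)[C@@H:6]1[CH2:8][O:1]1.C1CC1[C:9]([OH:2])=[O:4]`

`NC(=O)[CH:6]=[CH2:8].C1CC1[C:9](=[O:2])[O:4][OH:1]>>NC(=O)[C@@H:6]1[CH2:8][O:1]1.C1CC1[C:9]([OH:2])=[O:4]`

Read from left to right, both reactions drawn here are of one class: each is an epoxidation of an alkene by a peracid (the Prilezhaev reaction).

The single change between the two structures is the group on C6: the pentafluoroethyl member carries a pentafluoroethyl group there, and the carbamoyl member carries a carbamoyl group, whose carbon bears a carbonyl oxygen and an amino nitrogen. In each alkene, C8 is a terminal methylene carbon and C6 bears one hydrogen beside the varied group; the alkene of the carbamoyl member is acrylamide. The oxidant is the same peracid in both reactions. A cyclopropyl ring stands on its carbonyl carbon C9, O2 is double-bonded to C9, and O4 is singly bonded to C9 and to O1, which carries H1. The bond changes are also the same in both reactions. C8-O1 and C6-O1 form, so O1 bridges the two alkene carbons, while O1-O4 breaks. O1-H1 breaks and H1-O2 forms, which moves H1 from O1 to O2. C8-C6 drops to a single bond, C9-O2 drops to a single bond, and O4-C9 rises to a double bond. The varied group therefore stands directly on an atom that gains a bond to O1, and none of the group's own bonds forms or breaks. Each reaction gives an epoxide, whose ring consists of C6, C8 and O1, along with cyclopropanecarboxylic acid, in which O4 is the carbonyl oxygen and O2 the hydroxyl oxygen bearing H1.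

Both levels are asked on one set of geometries, optimised at B3LYP-D3(BJ)/def2-SVP; the barriers are told in electronic energy, in the gas phase; at 1.0 kcal/mol or less a gap counts as too close to call; either member's barrier starts from the separated molecules. The pentafluoroethyl member comes to a barrier of 34.1 kcal/mol at M06-2X/def2-TZVP, the carbamoyl member to one of 30.0 kcal/mol; the carbamoyl member's is the lower by 4.1 kcal/mol. At ωB97M-V/def2-TZVP the calculation gives 29.7 kcal/mol for the pentafluoroethyl member and 26.3 kcal/mol for the carbamoyl member, a gap of 3.4 kcal/mol with the carbamoyl member as the lower. Between M06-2X/def2-TZVP and ωB97M-V/def2-TZVP the two barriers move by -4.4 kcal/mol (the pentafluoroethyl member) and -3.7 kcal/mol (the carbamoyl member); with its sign, as the carbamoyl member's barrier less the pentafluoroethyl member's, the gap reads -4.1 kcal/mol and then -3.4 kcal/mol: a move of 0.7 kcal/mol. With 570 pairs of 412 reactions of this class counted, the same change of level moves a barrier by 4.1 kcal/mol in the median and a pair's gap by 0.2 kcal/mol, sizes without sign; eight of ten gaps move by 0.5 kcal/mol or less; among the 443 pairs with a called gap at M06-2X/def2-TZVP the order is the same at ωB97M-V/def2-TZVP for 422, the other way round for none and too close to call for 21; this pair is one of those counted. Turning to a further pair of the class, what the gap is at M06-2X/def2-TZVP serves as the estimate at ωB97M-V/def2-TZVP, and 0.5 kcal/mol is what eight of ten keep within; a barrier by itself moves by 4.1 kcal/mol in the median, at least twice as far as a gap (0.2 kcal/mol); the 0.5 kcal/mol comes from the spread of the gaps' moves and holds nothing of the error of either level. With 0.7 kcal/mol, the move of this pair's gap lies beyond the 0.5 kcal/mol that eight of ten keep; the order of the two holds, with the carbamoyl member the lower at M06-2X/def2-TZVP as at ωB97M-V/def2-TZVP.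

How often such an estimate holds was counted on some computed cases of the class; for further cases it may hold less often.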